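How high is the barrier of this step, and how close can a forecast from the structures alone come?

Let us begin with what the forecaster could see, and what not. The forecaster saw the structures and the bonds that change, but it saw no number from the calculation. The step as drawn is `C(=C1\C(C(=O)OC)=C(N(C1=O)c1cc(ccc1)OC)C)/c1cnc[n:1]c1.[Br:6][CH2:2]c1ccc(F)cc1>>c1(/C=C2/C(C(=O)OC)=C(N(C2=O)c2cc(OC)ccc2)C)c[n+:1](cnc1)[CH2:2]c1ccc(cc1)F.[Br-:6]`.

The drawing shows a halide displacement at carbon by the ring nitrogen of a pyridine-type heteroarene.

Look at the atoms involved. N1 belongs to a six-membered ring that holds a second nitrogen, and C2 is the methylene carbon bonded to Br6 in the fluorobenzyl bromide. N1-C2 forms and C2-Br6 breaks. In the products N1 bears a positive charge and Br6 is a bromide anion.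

Now follow the forecaster's thinking. The forecaster reasoned that two neutral molecules would become a cation and an anion. It thought that only the attraction within the ion pair would stabilise that charge separation. The forecaster judged the step costly for that reason. The forecaster judged N1 a poor nucleophile because the second ring nitrogen and the conjugated lactam should draw on its lone pair. That should push the barrier up. The forecaster expected the aryl ring at C2 to pull the barrier down again. It reasoned that bringing two molecules together would add a further free-energy cost.

The geometry was reasoned in the same spirit. The forecaster expected C2-Br6 to be stretched well beyond its normal length. It expected N1-C2 to be clearly longer than in the product, yet fairly advanced. It reasoned that the charge separation would demand a late transition state.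

Now we can turn to the calculation.

Behind both geometries and energies stands the neural network potential OrbMol v2.

Gas-phase free energy (298 K, 1 atm, low modes after Grimme) is meant, measured from the separate molecules, if nothing else is said.

Take the energy question to begin with. For this step the calculation returns a barrier that comes to 37.3 kcal/mol. The blind guess of 32.0 kcal/mol for the barrier was 5.3 kcal/mol too low. The path started from a single initial conformer.

Next comes the structure of the saddle point. The charges and the Wiberg bond orders are those of GFN2-xTB. The calculation assigns an N1-C2 bond order of 0.39 in the transition state and a C2-Br6 bond order of 0.40.

Two lengths remain to look at. For the breaking bond the optimised structures give C2-Br6 at 1.96 Å at the path's reactant end and C2-Br6 measuring 2.60 Å in the transition state. The guess of 2.55 Å for C2-Br6 lay 0.05 Å too short.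

The forming bond comes out with N1-C2 measuring 1.49 Å at the path's end and N1-C2 measuring 1.93 Å at the transition state. The forecast of 2.05 Å for N1-C2 turned out 0.12 Å too long. The potential was trained to match ωB97M-V/def2-TZVPD.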